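I start with the drawing and nothing else. The diene `C/[CH:5]=[CH:1]/[CH:2]=[CH:6]/C` carries a methyl group on each end carbon, and those two ends are C5 and C6. Between them stand C1 and C2, each with one hydrogen. The partner is an aldehyde, and I take the fluoro case as my model: `[O:4]=[CH:7]CF`. Its carbonyl carbon C7 carries one hydrogen and a methylene. Its oxygen O4 carries nothing else. Written out with labels, the reaction is `C/[CH:5]=[CH:1]/[CH:2]=[CH:6]/C.FC[CH:7]=[O:4]>>C[C@@H:5]1[CH:1]=[CH:2][C@H:6](C)[O:4][C@@H:7]1CF`.

I commit to the bond changes now. Two bonds form. C5-C7 forms. C6-O4 forms. C7-O4 drops to a single bond. C5-C1 drops to a single bond. C2-C6 drops to a single bond. C1-C2 rises to a double bond. Going round the product `C[C@@H:5]1[CH:1]=[CH:2][C@H:6](C)[O:4][C@@H:7]1CF`, I read C5, C1, C2, C6, O4, C7 and back to C5. That is a six-membered ring with one oxygen in it. O4 sits between C6 and C7. The double bond of the ring sits between C1 and C2.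

Every member shares that core, and the labels carry over unchanged. What varies hangs on the methylene next to C7. Counting out from C7, the methylene is one step away and the varied group is two steps away. None of the varied groups touches a forming bond directly.

Now I line the four up. The fluoro member has fluorine on that methylene. The methoxymethyl member, `COCC[CH:7]=[O:4]`, has a carbon there, and its oxygen stands two saturated carbons from C7. The ethoxy member, `CCOCC=O`, has an oxygen right on the methylene. The 3-furyl member, `O=CCc1ccoc1`, has a five-membered ring joined there through a ring carbon, with its oxygen inside the ring. I sort them by the atom on the methylene. Fluoro and ethoxy put a heteroatom there. Methoxymethyl and 3-furyl put a carbon there.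

Next comes what one would expect from these structures. The forecaster reasoned that the aldehyde carbonyl was the electron-poor partner and that the diene was the electron-rich one. The forecaster expected that the barrier would fall as the carbonyl became a better acceptor. The forecaster judged that the comparison came down to how strongly each group would pull electron density out of the carbonyl through the saturated carbon. The forecaster thought that fluorine would withdraw the most and that the fluoro member would have the lowest barrier. The forecaster reasoned that the ethoxy group would withdraw less than fluorine and that the ethoxy member would come next. The forecaster argued that the 3-furyl group would pull more weakly than an oxygen on that carbon and that the 3-furyl member would stand third. The forecaster reasoned that the influence of the methoxymethyl oxygen would be the most attenuated and that this member would have the highest barrier.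

Now the energies. Unless the sentence names something else, read every energy as electronic energy at ωB97M-V/def2-TZVP on geometries from B3LYP-D3(BJ)/def2-SVP in the gas phase and every barrier as measured from the separated molecules.

How high is each climb? On the sequence of the four: the blind forecast that the barriers would rise in the order the fluoro member, the ethoxy member, the 3-furyl member and the methoxymethyl member does not hold: in rising order of the barrier in electronic energy above the separated molecules at ωB97M-V/def2-TZVP//B3LYP-D3(BJ)/def2-SVP in the gas phase: the fluoro member, 19.9 kcal/mol; the 3-furyl member, 21.6 kcal/mol; the ethoxy member, 23.0 kcal/mol; the methoxymethyl member, 24.7 kcal/mol. I set beside that a range of 4.8 kcal/mol between the lowest and the highest value of the barrier in electronic energy above the separated molecules at ωB97M-V/def2-TZVP//B3LYP-D3(BJ)/def2-SVP in the gas phase in the series.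

Those are heights. I turn to the saddle points themselves. Bond orders are Wiberg bond orders in the IAO basis, at B3LYP-D3(BJ)/def2-SVP. The transition state is central in all four members. My next question is how far each forming bond has come, and I take one member at a time.

C5-C7 stands at 48% of its change in bond order at the transition state of the fluoro member, and C6-O4 stands at 35% of its change in bond order. The same pair of new bonds comes up again here: C5-C7 stands at 49% of its change in bond order at the transition state of the methoxymethyl member, and C6-O4 stands at 36% of its change in bond order. Then the ethoxy aldehyde: C5-C7 stands at 49% of its change in bond order at the transition state of the ethoxy member, and C6-O4 stands at 35% of its change in bond order. I close the round with the ring-bearing aldehyde: C5-C7 stands at 51% of its change in bond order at the transition state of the 3-furyl member, and C6-O4 stands at 36% of its change in bond order.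

Another measure asks how evenly the two forming bonds change. Here the calculation assigns a synchronicity of 0.85 at the transition state of the fluoro member and a synchronicity of 0.85 at the transition state of the methoxymethyl member. The remaining two aldehydes carry a synchronicity of 0.83 at the transition state of the ethoxy member and a synchronicity of 0.82 at the transition state of the 3-furyl member.

One quantity is still open: the energy of the whole reaction, from the separate molecules to the ring. I put the four side by side. In rising order of the reaction energy in electronic energy between the separate, relaxed molecules of the two sides at ωB97M-V/def2-TZVP//B3LYP-D3(BJ)/def2-SVP in the gas phase: the fluoro member, -29.8 kcal/mol; the 3-furyl member, -28.0 kcal/mol, and the ethoxy member, -27.9 kcal/mol, about the same; the methoxymethyl member, -26.4 kcal/mol.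

Does the reaction energy go along with the barrier here?

Among the four members, in every pair that differs in both, the lower barrier in electronic energy above the separated molecules at ωB97M-V/def2-TZVP//B3LYP-D3(BJ)/def2-SVP in the gas phase goes with the lower reaction energy between the separate, relaxed molecules of the two sides; in one further pair the barrier differs though the reaction energy does not.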